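Notes for later, on this one step: `[CH:7]#[N+:5][NH-:2].CCO[C:6]1=[CH:3]CCC1>>CCO[C@@:6]12CCC[C@@H:3]1[NH:2][N:5]=[CH:7]2`.

The forecaster reasoned from the ethoxy group on C6 that the alkene would be electron rich and polarized. C3 should carry the nucleophilic character, and C6 should carry the latent positive charge.

The step drawn here, read from left to right, is a 1,3-dipolar cycloaddition of a nitrile imine to an alkene.

For the labels, partner A is `[CH:7]#[N+:5][NH-:2]`, which bears N2, N5 and C7, and partner B is `CCO[C:6]1=[CH:3]CCC1`, which bears C3 and C6. Reading the drawing: C7 carries one hydrogen and is triply bonded to N5, and N5 joins it to N2. N5 has the formal positive charge, and N2 has the formal negative charge and one hydrogen. C6 and C3 are the double-bonded pair of the five-membered carbon ring, with the ethoxy group on C6 and one hydrogen on C3. Two bonds form, C7-C6 and N2-C3. C6-C3 drops to a single bond, and C7-N5 drops from a triple to a double bond. The new ring is made of N2, N5, C7, C6 and C3, so it has five atoms and is fused to the old carbon ring along C6-C3.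

Back to the forecast. The forecaster judged C7 to be the electrophilic end of the dipole and N2 the nucleophilic end. Joining C7 to C6 was thought to be a mismatched pairing, since C6 was taken for the more electrophilic end of the alkene. The forecaster also expected C6 to become a quaternary center and that contact to be the harder one. The transition state should then be distinctly asynchronous, with C7-C6 the more stretched of the two forming bonds. The forecaster reasoned that the dipole would be highly reactive and that the mismatch and the quaternary center would add to the barrier. It pictured both forming bonds still long at the transition state and expected a central point along the path.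

Now the energies. What follows is free energy (low modes after Grimme, 1 M) at M06-2X/def2-TZVP on geometries from B3LYP-D3(BJ)/def2-SVP in the gas phase, with each barrier counted from the separated molecules, wherever nothing else is named. Over the whole step the calculation finds a -44.4 kcal/mol reaction energy between the separate, relaxed molecules of the two sides, in free energy (low modes after Grimme, 1 M) at M06-2X/def2-TZVP//B3LYP-D3(BJ)/def2-SVP in the gas phase. The climb on the way there is the main question for these notes. In the calculation, on the geometries optimised at B3LYP-D3(BJ)/def2-SVP, the saddle point's and those of the minima on both sides, the barrier in free energy (low modes after Grimme, 1 M) above the separated molecules in the gas phase comes to 20.2 kcal/mol at B3LYP-D3(BJ)/def2-SVP, 26.7 kcal/mol at B3LYP/6-31G(d), 20.0 kcal/mol at PBE0-D3(BJ)/def2-SVP, 23.3 kcal/mol at ωB97X-D/6-311+G(d,p) and 25.4 kcal/mol at M06-2X/def2-TZVP. The blind forecast of 21.0 kcal/mol for the barrier in free energy (low modes after Grimme, 1 M) above the separated molecules at M06-2X/def2-TZVP//B3LYP-D3(BJ)/def2-SVP in the gas phase came out 4.4 kcal/mol too low.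

Now the partners one at a time. The electronic distortion energy of partner A at B3LYP-D3(BJ)/def2-SVP in the gas phase, 15.3 kcal/mol, is larger than that of partner B, 6.8 kcal/mol. Between the two of them stands an electronic interaction energy of -13.3 kcal/mol between the two distorted partners at the transition state at B3LYP-D3(BJ)/def2-SVP in the gas phase.

Geometry next, starting with the carbon-carbon contact. The optimised saddle point has a C7-C6 distance of 2.24 Å at the transition state. The forecast of 2.45 Å for C7-C6 came out 0.21 Å too long.

The carbon-nitrogen contact comes out with an N2-C3 distance of 2.43 Å. The forecast of 2.20 Å for N2-C3 came out 0.23 Å too short. The path then arrives at a C7-C6 distance of 1.52 Å at the product end of the path and an N2-C3 distance of 1.47 Å.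

Electrons now. Bond orders are Wiberg bond orders in the IAO basis and charges are IAO charges, at B3LYP-D3(BJ)/def2-SVP. At the saddle point, partner B has given up 0.05 e of charge at the transition state, and partner A has taken up 0.05 e of charge at the transition state. The frontier orbitals to compare are the HOMO of partner B at -5.8 eV at B3LYP-D3(BJ)/def2-SVP and the LUMO of partner A at -0.7 eV at B3LYP-D3(BJ)/def2-SVP. For the pairing of orbitals, the gap from the HOMO of partner B to the LUMO of partner A at B3LYP-D3(BJ)/def2-SVP, 5.1 eV, is smaller than the gap from the HOMO of partner A to the LUMO of partner B at B3LYP-D3(BJ)/def2-SVP, 7.7 eV.

Then the bonds themselves. Along the path the bonds change in one stage. The computed structure carries a C7-C6 bond order of 0.28 at the transition state and an N2-C3 bond order of 0.23. Around the ring stand a C7-N5 bond order of 2.08, a C6-C3 bond order of 1.51 and an N5-N2 bond order of 1.46. C7-C6 has made 29% of its change in bond order, and N2-C3 has made 24% of its change in bond order. On average the two forming bonds stand at 26% of their change in bond order.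

That leaves the look of the transition state: the blind forecast that the transition state would be central does not hold: the transition state is early.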